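Take the substrate and its product, `COC(=O)C[C:3](COC/[CH:6]=[CH:2]/[CH:8]=[CH2:1])=[CH2:5]>>COC(=O)C[C@@:3]12COC[C@H:6]1[CH:2]=[CH:8][CH2:1][CH2:5]2`, and start with what sits on the reacting carbons. C3 holds three things: the methylene C5, joined to it by a double bond; a methylene arm that ends in the ester group; and a second methylene, which leads through the ether oxygen and one more methylene to C6. C6 is the near end of the diene, and it carries that tether and one hydrogen. C1 is the far end of the diene, a bare methylene. So both alkene carbons and both diene ends belong to one molecule, and the short tether links C3 to C6.

As drawn, from left to right, this step is an intramolecular Diels-Alder reaction.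

Reading the drawing, C1-C5 forms and C6-C3 forms. C8-C2 rises to a double bond, while C1-C8, C2-C6 and C5-C3 each drop to a single bond. The product has a five-membered ring with the ether oxygen in it, fused to a six-membered carbocycle that keeps one alkene. At the saddle point the ring fusion is trans.

How high is the climb to that saddle point? From where is it counted? How far does the figure move with the method, and with a surrounding medium?

Any figure needs its convention, and here it is this: barriers are counted from the reactant at its lowest located minimum; unless something else is named they are given in electronic energy, in the gas phase, at ωB97M-V/def2-TZVP//B3LYP-D3(BJ)/def2-SVP. For this saddle point the calculation finds a barrier of 28.3 kcal/mol in electronic energy above the reactant at its lowest located minimum at ωB97M-V/def2-TZVP//B3LYP-D3(BJ)/def2-SVP in the gas phase.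

The zero can also sit at a minimum of its own, and then the same saddle point carries a barrier of 21.3 kcal/mol in electronic energy above the minimum at the reactant end of the path at ωB97M-V/def2-TZVP//B3LYP-D3(BJ)/def2-SVP in the gas phase.

What happens when the structures stay put and the method changes? Keeping the structures of the saddle point and of the minima on both sides as B3LYP-D3(BJ)/def2-SVP gave them, the barrier in electronic energy above the reactant at its lowest located minimum in the gas phase is 24.4 kcal/mol at B3LYP-D3(BJ)/def2-SVP, 26.2 kcal/mol at B3LYP-D3(BJ)/def2-TZVP, 26.9 kcal/mol at M06-2X/6-311+G(d,p), 28.8 kcal/mol at ωB97X-D/6-311+G(d,p) and 28.3 kcal/mol at ωB97M-V/def2-TZVP.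

Each of these can be held against the level that produced the geometry. On that comparison, in electronic energy in the gas phase, the change from B3LYP-D3(BJ)/def2-SVP to B3LYP-D3(BJ)/def2-TZVP//B3LYP-D3(BJ)/def2-SVP raises the barrier, counted from the reactant at its lowest located minimum, by 1.8 kcal/mol.

With the same reference, in electronic energy in the gas phase, the change from B3LYP-D3(BJ)/def2-SVP to M06-2X/6-311+G(d,p)//B3LYP-D3(BJ)/def2-SVP raises the barrier, counted from the reactant at its lowest located minimum, by 2.5 kcal/mol.

The third comparison reads the same way: in electronic energy in the gas phase, the change from B3LYP-D3(BJ)/def2-SVP to ωB97X-D/6-311+G(d,p)//B3LYP-D3(BJ)/def2-SVP raises the barrier, counted from the reactant at its lowest located minimum, by 4.4 kcal/mol.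

What does a surrounding medium do to the climb? Going from the gas phase to a conductor-like polarizable continuum model of toluene at B3LYP-D3(BJ)/def2-SVP, in electronic energy, moves the barrier, counted from the reactant at its lowest located minimum, by 0.3 kcal/mol, which counts as about the same, and going from the gas phase to the SMD (solvation model based on density) continuum model of toluene at B3LYP-D3(BJ)/def2-SVP, in electronic energy, moves the barrier, counted from the reactant at its lowest located minimum, by 0.6 kcal/mol, which counts as about the same.

For the other solvent, going from the gas phase to a conductor-like polarizable continuum model of acetonitrile at B3LYP-D3(BJ)/def2-SVP, in electronic energy, moves the barrier, counted from the reactant at its lowest located minimum, by 0.5 kcal/mol, which counts as about the same, and going from the gas phase to the SMD (solvation model based on density) continuum model of acetonitrile at B3LYP-D3(BJ)/def2-SVP, in electronic energy, moves the barrier, counted from the reactant at its lowest located minimum, by 0.9 kcal/mol, which counts as about the same.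

Where does the step lead? The calculation gives the step a reaction energy of -35.1 kcal/mol in electronic energy between the minima at the two ends of the path at B3LYP-D3(BJ)/def2-SVP in the gas phase.

The step also comes out with a reaction energy of -38.9 kcal/mol in electronic energy between the minima at the two ends of the path at ωB97M-V/def2-TZVP//B3LYP-D3(BJ)/def2-SVP in the gas phase.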